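The ring in which the bonds change, at the saddle point of `[N-:5]=[N+:2]=[O:3].C[C:6](C)=[CH:7]C(=O)C(F)(F)F>>C[C:6]1(C)[O:3][N:2]=[N:5][C@@H:7]1C(=O)C(F)(F)F`, has five reacting atoms: O3, N2, N5, C7 and C6. As drawn, from left to right, this step is a 1,3-dipolar cycloaddition of nitrous oxide to an alkene.

Reading the structures for my later self. On the left, the three-atom chain runs N5, N2, O3, with N2 in the middle, a formal positive charge on N2 and a formal negative charge on N5. In the partner, C6 carries two methyl groups, and C7 carries one hydrogen and a carbonyl group that ends in a trifluoromethyl group. On the right, O3 is bonded to C6 and N5 is bonded to C7. So two bonds form, O3-C6 and N5-C7. O3-N2 drops to a single bond, and C6-C7 drops to a single bond. The transition state is s-cis: the non-reacting carbonyl group on C7 has its oxygen on the same side of its bond to C7 as the double bond C6-C7.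

The saddle point and the minima on both sides were optimised at B3LYP-D3(BJ)/def2-SVP, and every other level in these notes is a single point on those structures. Open questions for this step: how high is the barrier, what sign does the reaction energy have, and how far apart do the numbers lie from one level to another?

The setting, unless another is named: electronic energy, B3LYP-D3(BJ)/def2-SVP, the gas phase, with a barrier measured from the separated molecules. The calculation gives this step a barrier of 24.9 kcal/mol in electronic energy above the separated molecules at B3LYP-D3(BJ)/def2-SVP in the gas phase. For the two sides, the computed value is a reaction energy of 0.1 kcal/mol in electronic energy between the separate, relaxed molecules of the two sides at B3LYP-D3(BJ)/def2-SVP in the gas phase.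

Now the same basis set with another functional. The single point on these structures gives a barrier of 28.8 kcal/mol in electronic energy above the separated molecules at ωB97X-D/def2-SVP//B3LYP-D3(BJ)/def2-SVP in the gas phase. Its computed counterpart for the two sides is a reaction energy of -4.7 kcal/mol in electronic energy between the separate, relaxed molecules of the two sides at ωB97X-D/def2-SVP//B3LYP-D3(BJ)/def2-SVP in the gas phase. In electronic energy in the gas phase, the change from B3LYP-D3(BJ)/def2-SVP to ωB97X-D/def2-SVP//B3LYP-D3(BJ)/def2-SVP raises the barrier, counted from the separated molecules, by 3.9 kcal/mol.

Next, that same functional with another basis set. This single point yields a barrier of 33.0 kcal/mol in electronic energy above the separated molecules at ωB97X-D/def2-TZVP//B3LYP-D3(BJ)/def2-SVP in the gas phase. For the two sides, the calculation has a reaction energy of -0.1 kcal/mol in electronic energy between the separate, relaxed molecules of the two sides at ωB97X-D/def2-TZVP//B3LYP-D3(BJ)/def2-SVP in the gas phase. In electronic energy in the gas phase, the change from B3LYP-D3(BJ)/def2-SVP to ωB97X-D/def2-TZVP//B3LYP-D3(BJ)/def2-SVP raises the barrier, counted from the separated molecules, by 8.1 kcal/mol.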